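`COC(=O)[C:1]1=[C:2](F)[O:6][C:10](=[O:9])[C:7]1=[O:4]`

Take the two bonds O6-C10 and C10-C7 and look for them in the reaction as drawn: `COC(=O)[C:1]1=[C:2](F)[O:6][C:10](=[O:9])[C:7]1=[O:4]>>COC(=O)[C:1]([C:2](F)=[O:6])=[C:7]=[O:4].[C-:10]#[O+:9]`. The step drawn here, read from left to right, is a loss of carbon monoxide from a furan-2,3-dione to an alpha-oxoketene. What does the reactant look like? You have a five-membered ring of C1, C2, O6, C10 and C7, with O6 as its one ring oxygen. C10 is a lactone carbonyl carbon bearing O9, and C7 is a ketone carbon bearing O4. C2 carries the fluorine, and C1 carries the methyl ester group. Now break O6-C10 and C10-C7: what do you get? C10 leaves with O9 as carbon monoxide, drawn with a triple bond, a negative charge on C10 and a positive charge on O9. On the other fragment, O6-C2 rises to a double bond, which gives an acyl fluoride. C1-C2 drops to a single bond. C7-C1 rises to a double bond, and that makes C1, C7 and O4 the ketene unit of the open-chain product. The geometries are those optimised in the gas phase, and a solvent model enters by single-point energies on them; one level serves throughout, B3LYP-D3(BJ)/def2-SVP, and the energies are electronic; the zero of every barrier is the reactant at its lowest located minimum. For this step the calculation gives a barrier of 15.8 kcal/mol in the gas phase and of 17.4 kcal/mol in a conductor-like polarizable continuum model of acetonitrile, and the shift is +1.6 kcal/mol. With 368 steps of this class counted, the shifts centre on a median of +3.1 kcal/mol, with eight of ten inside +1.8 kcal/mol to +3.7 kcal/mol; this step belongs to those counted and lies below that span. If a further step of this class is in question, the estimate of the barrier in the conductor-like model of acetonitrile is the value in the gas phase plus 3.1 kcal/mol, in most cases within 1.3 kcal/mol, the farthest that the span runs from its median; the margin tells how well the one medium's barrier can stand in for the other's, nothing on the continuum model's accuracy. For the step at hand, 15.8 kcal/mol plus 3.1 kcal/mol gives 18.9 kcal/mol, beside 17.4 kcal/mol computed in the conductor-like model of acetonitrile, so that 1.5 kcal/mol lies between the two, outside the margin; the barrier in the gas phase, left as it is, lies 1.6 kcal/mol from the value computed in the conductor-like model of acetonitrile.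

How often such an estimate holds was counted on some computed cases of the class; for further cases it may hold less often.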